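`FC(F)(F)[C:2]#[N+:8][S-:4].COC(=O)[C:5]#[C:1]C(F)(F)F`

The bonds at issue are C2-C1, S4-C5, C2-N8 and C1-C5, in the reaction `FC(F)(F)[C:2]#[N+:8][S-:4].COC(=O)[C:5]#[C:1]C(F)(F)F>>COC(=O)[c:5]1[s:4][n:8][c:2](C(F)(F)F)[c:1]1C(F)(F)F`. The step drawn here, read from left to right, is a 1,3-dipolar cycloaddition of a nitrile sulfide to an alkyne. Two of these four bonds are new: C2-C1 forms and S4-C5 forms. The other two are already present in the reactants, each drawn as a triple bond, and none of the four is a bond that breaks.

The nitrile sulfide `FC(F)(F)[C:2]#[N+:8][S-:4]` is a chain of three reacting atoms, C2, N8 and S4. C2 carries a trifluoromethyl group and is joined to N8 by the triple bond. N8 bears a formal positive charge. S4, at the end of the chain, bears a formal negative charge and has no substituent. C2 and S4 are the two ends that take up new bonds, while N8 takes up none and stays attached to both of its neighbours.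

The alkyne `COC(=O)[C:5]#[C:1]C(F)(F)F` has a different group at each end of its triple bond C1-C5. C1 carries a trifluoromethyl group. C5 carries a methyl ester group, attached through the carbonyl carbon. The reaction as drawn joins C2 to C1, two carbons that each carry a trifluoromethyl group, and it joins S4 to C5, the carbon with the ester.

The product `COC(=O)[c:5]1[s:4][n:8][c:2](C(F)(F)F)[c:1]1C(F)(F)F` holds a new five-membered ring of S4, N8, C2, C1 and C5. Its two trifluoromethyl groups stand on neighbouring ring carbons, the ester stands on the ring carbon bonded to sulfur, and neither formal charge remains. C2-N8 and C1-C5 are ring bonds there, and neither is drawn triple.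

Barriers from the complex of the two partners, in electronic energy, in the gas phase, on geometries optimised at B3LYP-D3(BJ)/def2-SVP. The two molecules first bind to a complex that lies 5.6 kcal/mol below them at B3LYP-D3(BJ)/def2-SVP; from the separated molecules the saddle point stands at 0.7 kcal/mol: the barriers here count from the complex, where the climb starts. One caution: in a basis of this size each partner borrows the other's basis functions once the two are close, which lowers the complex and the transition state by a few kcal/mol against the separated molecules (basis-set superposition). The barrier of this step: 6.3 kcal/mol at B3LYP-D3(BJ)/def2-SVP; 6.9 kcal/mol at ωB97M-V/def2-TZVP; the move, +0.6 kcal/mol. Among the 363 steps of its class computed alike the median move is +2.1 kcal/mol; between +0.8 kcal/mol and +3.1 kcal/mol lie eight of ten: this step lies under the lower end of that span. The barrier at B3LYP-D3(BJ)/def2-SVP with the class's median added came within 1.3 kcal/mol of the barrier at ωB97M-V/def2-TZVP in eight of ten or more of these steps: allow for as much on a next step of the class. For this step the sum did not come within the allowance: 8.4 kcal/mol, 1.5 kcal/mol from its barrier at ωB97M-V/def2-TZVP; with nothing added the two barriers lie 0.6 kcal/mol apart; this step is one of the 363 steps counted.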